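`N#C[C:1]#[N+:9][O-:8].COC(=O)[C:2](Cl)=[CH2:5]`

Five atoms carry everything that happens here, and it pays to name them one by one: C1, N9 and O8 from the first molecule, C2 and C5 from the second. The first molecule is `N#C[C:1]#[N+:9][O-:8]`, in which C1 bears a cyano group and is triply bonded to N9, while N9 holds a formal positive charge and O8 a formal negative one. The second is `COC(=O)[C:2](Cl)=[CH2:5]`, an alkene whose C2 carries both a chlorine atom and a methyl ester group, and whose C5 is a plain methylene end. The product `COC(=O)[C@@:2]1(Cl)[C:1](C#N)=[N:9][O:8][CH2:5]1` is a five-membered ring.

What do the drawings alone commit us to? Two new bonds: C1-C2 forms, and O8-C5 forms. The triple bond C1-N9 drops to a double bond, and C2-C5 drops to a single bond. C2 ends up with four different neighbours.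

What do the drawings leave open? Where along the path does the transition state lie? How high is it? Which of the two new bonds has come further when the top is reached? Does the path hold any stop between the two ends?

Nothing can be weighed until the units of account are fixed. As to the conventions, charges are IAO charges and bond orders are Wiberg bond orders in the IAO basis. For the energies, what follows is electronic energy at B3LYP-D3(BJ)/def2-SVP in the gas phase wherever nothing else is named, with each barrier counted from the complex of the two partners.

Now the path, taken from the reactant end. The thing to look at is the pair of gaps, one between C1 and C2 and one between O8 and C5, and what the energy is while they stand where they stand. In the calculation, at 24% of the stretch of the path in which the bonds change the electronic energy at B3LYP-D3(BJ)/def2-SVP in the gas phase is 16.3 kcal/mol above the complex of the two partners, with C1-C2 at 2.35 Å (bond order 0.17), O8-C5 at 2.28 Å (0.18).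

The next thing to know is where the top is. On the same scale, the transition state lies at 35% of the stretch of the path in which the bonds change. As a verdict on that position, judged by how far the bond changes have come, the transition state is early. And the two new bonds against each other at that point? By the computed bond orders, O8-C5 and C1-C2 are about equally far along at the transition state.

How high is the top, then? The optimised saddle point stands at a barrier of 17.5 kcal/mol in electronic energy above the complex of the two partners at B3LYP-D3(BJ)/def2-SVP in the gas phase. A sceptic asks what a second functional makes of the same geometry, and it returns a barrier of 18.8 kcal/mol in electronic energy above the complex of the two partners at ωB97M-V/def2-TZVP//B3LYP-D3(BJ)/def2-SVP in the gas phase.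

Is there a stop on the way to the ring? Along the whole computed course, the path runs in one stage.

What remains is to look at the ring on the product side of the top, again at the two gaps and the energy. There, at 75% of the stretch of the path in which the bonds change the electronic energy at B3LYP-D3(BJ)/def2-SVP in the gas phase is 4.2 kcal/mol below the complex of the two partners, with C1-C2 at 1.78 Å (bond order 0.78), O8-C5 at 1.82 Å (0.71).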